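A: The groups next to the metal come first, and here is the step: `[CoH:4]<-1(<-[P:2](c2ccccc2)(c2ccccc2)c2ccccc2)(<-[C-]#[O+])(<-[CH:1](=[CH2:6]1)CCCN1CCC[C@H](/C=C/c2ccccc2)C1)<-[C-:5]#[O+]>>[Co:4]([CH2:6][CH2:1]CCCN1CCC[C@H](/C=C/c2ccccc2)C1)(<-[C-]#[O+])(<-[P:2](c1ccccc1)(c1ccccc1)c1ccccc1)<-[C-:5]#[O+]`. At the start Co4 holds triphenylphosphine and two carbon monoxide ligands.

B: Cobalt also carries the hydride H4 and the alkene C1-C6, held side-on. What hangs on that alkene?

A: C6 is a terminal methylene carbon. C1 bears a propyl chain ending at the nitrogen of a piperidine ring, and that ring carries a styryl group. The ring carbon holding the styryl group is a stereocentre, and the step leaves it untouched.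

B: And the end drawing?

A: There Co4 carries an alkyl group through C6, and C1 bears the former H4 along with the propyl chain.

B: Then what is the event?

A: What happens here is a hydride shift from cobalt to the inner carbon of a bound alkene. C1-H4 forms, and Co4-H4 and Co4-C1 pass into an agostic contact. It is not drawn, but at the end H4 and C1 are still held by Co4, an agostic contact.

B: What lies behind the geometries we will read?

A: Both energies and geometries rest on OrbMol v2, a neural network potential; OrbMol v2 approximates ωB97M-V/def2-TZVPD, and a small network taught at that level on like steps corrected both geometries and energies.

B: The drawing leaves some questions open. Which spin state does the complex have?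

A: The complex was taken as a singlet throughout.

B: How many ligand arrangements around cobalt were examined, and where does the phosphine stand?

A: One arrangement of the ligands was computed. On Co4, P2 starts beside H4, and at the end it still stands beside H4.

B: And the styryl alkene, did it get a turn at the metal?

A: No other reactive group of the molecule was tested.

B: Now the shape. How does the hydrogen travel between its partners?

A: C1-H4 moves from 1.70 Å at the saddle to 1.17 Å after the step. At the transition state Co4-H4 is 1.49 Å; it is 1.46 Å before the step and 1.76 Å after the step.

B: What happens at the carbons of the alkene?

A: Before the step Co4-C1 is 2.08 Å, at the transition state 2.13 Å, after the step 2.23 Å. At the saddle point Co4-C6 is 2.06 Å, after the step 1.96 Å. Before the step C1-C6 is 1.40 Å, at the transition state 1.40 Å, after the step 1.50 Å.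

B: How is the alkene set at the transition state?

A: The alkene starts turned across the bond from Co4 to H4 and has not fully lined up at the saddle point. The angle C6-Co4-H4 measures 87° at the transition state.

B: And the carbonyl carbon C5, what does it do?

A: At the transition state Co4-C5 measures 1.77 Å; it is 1.80 Å before the step and 1.76 Å after the step.

B: Now the energies, please.

A: Counting starts at the first minimum, with gas-phase electronic energy. The step takes a climb of 6.7 kcal/mol to the saddle point. The barrier belongs to one initial conformer. The second minimum sits 3.3 kcal/mol below the first, and the complex then faces 10.0 kcal/mol for the reverse step.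

B: Anything to keep in mind?

A: Zero-point energy is missing from the electronic energies, and a hydrogen moves in this step. The calculation did not choose which carbon ends on cobalt; the drawing set it.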